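Here is what you have on the board today: `O=C[C:9](CCCC/[CH:3]=[CH:8]/[CH:4]=[CH2:5])=[CH2:6]>>O=C[C@@:9]12CCCC[C@@H:3]1[CH:8]=[CH:4][CH2:5][CH2:6]2`. Which groups sit on the reacting atoms? C9 carries the aldehyde group and is double-bonded to C6, a methylene end. C3 carries the end of a chain and is double-bonded to C8. C8 is joined to C4, and C4 is double-bonded to C5, the other methylene end. And what links the two halves? Four methylene groups run from C3 to C9, so everything happens inside one molecule.

Which bonds change? C5-C6 forms and C3-C9 forms, two new bonds. C4-C8 rises to a double bond. C8-C3 drops to a single bond, C5-C4 drops to a single bond, and C6-C9 drops to a single bond. Count the atoms in the product and you find two six-membered rings sharing C3-C9. As drawn, from left to right, this step is an intramolecular Diels-Alder reaction.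

The calculation located the saddle point and the minima on both sides at B3LYP-D3(BJ)/def2-SVP, and every other level you meet today is a single point on those geometries. This saddle point has a cis ring fusion and is s-trans: the carbonyl group on C9 has its oxygen on the side of its bond to C9 away from the double bond C6-C9. So what is open? What does each move from level to level do to the barrier? How high is the barrier at each level? Keep one convention in mind: here the level is B3LYP-D3(BJ)/def2-SVP in the gas phase, energies are told in electronic energy and a barrier is measured from the reactant at its lowest located minimum, save where something else is named.

Take the shifts before anything else. What does the dispersion term do on its own? At B3LYP-D3(BJ)/def2-SVP, in electronic energy, the D3(BJ) dispersion term lowers the barrier, counted from the reactant at its lowest located minimum, by 9.5 kcal/mol. Now keep the basis set and swap the functional. From B3LYP-D3(BJ)/def2-SVP to ωB97X-D/def2-SVP//B3LYP-D3(BJ)/def2-SVP the barrier, counted from the reactant at its lowest located minimum, rises by 4.3 kcal/mol; both barriers are in electronic energy in the gas phase. Next, stay with that functional and swap the basis set. From B3LYP-D3(BJ)/def2-SVP to ωB97X-D/def2-TZVP//B3LYP-D3(BJ)/def2-SVP the barrier, counted from the reactant at its lowest located minimum, rises by 7.9 kcal/mol; both barriers are in electronic energy in the gas phase. One further basis set remains. From B3LYP-D3(BJ)/def2-SVP to ωB97X-D/6-311+G(d,p)//B3LYP-D3(BJ)/def2-SVP the barrier, counted from the reactant at its lowest located minimum, rises by 6.6 kcal/mol; both barriers are in electronic energy in the gas phase.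

Now the barriers themselves, in the same order. Begin at the level of the geometry, where you have a 17.0 kcal/mol barrier at B3LYP-D3(BJ)/def2-SVP in the gas phase, in electronic energy, above the reactant at its lowest located minimum. Next on your list stands a 26.5 kcal/mol barrier at B3LYP/def2-SVP//B3LYP-D3(BJ)/def2-SVP in the gas phase, in electronic energy, above the reactant at its lowest located minimum. Then comes a 21.3 kcal/mol barrier at ωB97X-D/def2-SVP//B3LYP-D3(BJ)/def2-SVP in the gas phase, in electronic energy, above the reactant at its lowest located minimum. After that you write down a 24.9 kcal/mol barrier at ωB97X-D/def2-TZVP//B3LYP-D3(BJ)/def2-SVP in the gas phase, in electronic energy, above the reactant at its lowest located minimum. The last entry is a 23.6 kcal/mol barrier at ωB97X-D/6-311+G(d,p)//B3LYP-D3(BJ)/def2-SVP in the gas phase, in electronic energy, above the reactant at its lowest located minimum.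

And the reaction energies? Go through the levels once more, starting from the geometry's own, which brings a -36.6 kcal/mol reaction energy at B3LYP-D3(BJ)/def2-SVP in the gas phase, in electronic energy, between the reactant and the product, each at its lowest located minimum. Next stands a -28.3 kcal/mol reaction energy at B3LYP/def2-SVP//B3LYP-D3(BJ)/def2-SVP in the gas phase, in electronic energy, between the reactant and the product, each at its lowest located minimum. Then you have a -45.4 kcal/mol reaction energy at ωB97X-D/def2-SVP//B3LYP-D3(BJ)/def2-SVP in the gas phase, in electronic energy, between the reactant and the product, each at its lowest located minimum. Then comes a -38.2 kcal/mol reaction energy at ωB97X-D/def2-TZVP//B3LYP-D3(BJ)/def2-SVP in the gas phase, in electronic energy, between the reactant and the product, each at its lowest located minimum. The list closes with a -40.0 kcal/mol reaction energy at ωB97X-D/6-311+G(d,p)//B3LYP-D3(BJ)/def2-SVP in the gas phase, in electronic energy, between the reactant and the product, each at its lowest located minimum.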